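The question is what barrier this step has in two kinds of calculation, where it lies among the steps of its class, and what allowance that gives for a next step of the class. As drawn in `C/[C:2](N)=[CH:6]/C[CH2:7][CH:3]=O>>C[C:2](N)([CH:3]=O)[CH:6]1C[CH2:7]1`, C2 carries a methyl group and an amino group and is joined by a double bond to C6, which carries one hydrogen; C3 is the carbon of an aldehyde group, with one hydrogen and a doubly bonded oxygen, and the methylene carbon C7 stands next to it. A class means here the same pattern of bonds that form, break or change their order, between the same elements; its members are steps of two public data sets, computed anew.

The reactant is a neutral open chain, an enamine with an aldehyde group at its other end. Counted from C2, the chain runs through C6, an unlabelled methylene carbon, C7 and C3, and it holds no ring. One molecule gives one molecule, and the two are isomers. Two bonds form in this step: C7-C6 and C2-C3. One bond breaks: C7-C3. The double bond C2-C6 drops to a single bond. No hydrogen changes its place as drawn, and the carbon-oxygen double bond at C3 is the same on both sides. At the saddle point the reacting atoms C2, C3, C6 and C7 form a ring of four atoms.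

New in the product is a cyclopropane ring of three carbons: C6, C7 and the unlabelled methylene carbon. C6 bears one hydrogen and C2, and C7 bears two hydrogens. C2 is now a saturated carbon with its methyl group, its amino group, the aldehyde group through C3, and the ring through C6.

On geometries from B3LYP-D3(BJ)/def2-SVP throughout: electronic energies in the gas phase, with barriers from the minimum at the reactant end of the path. This step's barrier reads 81.2 kcal/mol at B3LYP/def2-SVP and 80.1 kcal/mol at B3LYP-D3(BJ)/def2-SVP, a move by -1.1 kcal/mol. For that change the class's median is -0.5 kcal/mol over 256 steps computed alike; eight of ten lie between -1.8 kcal/mol and +0.2 kcal/mol; this step lies inside that span. A small median move, -0.5 kcal/mol: what counts on a next step of this class computed alike is the allowance, 1.3 kcal/mol around the barrier at B3LYP/def2-SVP with the median added: it held in eight of ten or more of these steps. This step's own sum, 80.7 kcal/mol, misses its barrier at B3LYP-D3(BJ)/def2-SVP by 0.6 kcal/mol: within the allowance; with nothing added the two barriers lie 1.1 kcal/mol apart; this step is one of the 256 steps counted.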